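`CCO[C:5]1=[CH:3][C@@H:6](c2ccccc2)[S:8](=O)(=O)[CH2:2]1>>CCO[C:5](/[CH:3]=[CH:6]\c1ccccc1)=[CH2:2].O=[S:8]=O`

`O=C(C(F)(F)F)[C:5]1=[CH:3][C@H:6](c2ccccc2)[S:8](=O)(=O)[CH2:2]1>>O=C(C(F)(F)F)[C:5](/[CH:3]=[CH:6]\c1ccccc1)=[CH2:2].O=[S:8]=O`

The pair shown is made of two reactions of a single class: from left to right as drawn, a cheletropic loss of sulfur dioxide from a 3-sulfolene to a diene each time.

The single change between the two structures is the group on C5: the ethoxy member has an ethoxy group there, bound through its oxygen atom, and the trifluoroacetyl member has a trifluoroacetyl group, bound through its carbonyl carbon. In both members the left-hand side is one molecule, a five-membered ring that contains a sulfur atom bearing two oxygens. The ring closes through S8, C2, C5, C3 and C6; C2 is a methylene carbon, C6 carries a phenyl group, and C3-C5 is the ring's double bond. The right-hand side is two separate molecules: sulfur dioxide, which holds S8, and an open-chain diene, which holds C2, C5, C3 and C6. The bond changes are the same for both members. C6-S8 breaks and C2-S8 breaks. C6-C3 rises to a double bond, C5-C2 rises to a double bond, and C3-C5 drops to a single bond. The changed group stands on C5 on the left-hand side and on C5 of the diene on the right-hand side, directly on an atom whose bonds change: C5 is an end of both C3-C5 and C5-C2. On the left-hand side, C5 has no bond to S8; C2 lies between them.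

Only the kind of energy changes; level and medium stay B3LYP-D3(BJ)/def2-SVP and the gas phase; both reaction energies are defined alike: the difference between the separate, relaxed molecules of the two sides, with the left-hand side subtracted; structures are not part of the comparison: reactants and products are those of B3LYP-D3(BJ)/def2-SVP, and so are the harmonic frequencies; lower means more negative or less positive, and a lower member is named only where the two differ by more than 1.0 kcal/mol; the zero-point-corrected energy of a molecule is its electronic energy together with what its harmonic vibrations hold at absolute zero.

The ethoxy member has a reaction energy of 9.4 kcal/mol in electronic energy, the trifluoroacetyl member one of 11.5 kcal/mol; the two differ by 2.1 kcal/mol, with the ethoxy member the lower.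

For the reaction energy in the zero-point-corrected energy the calculation returns 6.1 kcal/mol for the ethoxy member and 8.4 kcal/mol for the trifluoroacetyl member: a difference of 2.3 kcal/mol, and the ethoxy member lies lower.

Run the trifluoroacetyl member's reaction forwards and the ethoxy member's backwards, on paper: the energy of that exchange is the trifluoroacetyl member's reaction energy less the ethoxy member's.

The step from electronic energy to the zero-point-corrected energy changes the reaction energy of the ethoxy member by -3.3 kcal/mol and that of the trifluoroacetyl member by -3.1 kcal/mol; the difference between the two changes by 0.2 kcal/mol, from +2.1 kcal/mol to +2.3 kcal/mol.

For this class the count runs over 365 pairs, which draw on 285 reactions: a pair's difference changes by a median of 0.1 kcal/mol, against 3.4 kcal/mol for a reaction energy alone, both as sizes; in eight pairs out of ten the change is 0.3 kcal/mol or less; of 269 pairs with a lower member in electronic energy, that member is still the lower in the zero-point-corrected energy in 264, the other one in none, and the call is too close in 5; this pair was itself counted.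

For one more pair from the class, carry the difference in electronic energy over unchanged; eight times out of ten the difference in the zero-point-corrected energy lies within 0.3 kcal/mol of that; the lower member stays the lower in 264 of 269 pairs that can be ranked; single reaction energies are shifted at least twice as much, 3.4 kcal/mol against 0.1 kcal/mol in the median; the counts compare one setting with the other and give no verdict on the harmonic treatment.

This pair's own difference changes by 0.2 kcal/mol between the two settings, within the rule's 0.3 kcal/mol; the ranking is the same both times: the ethoxy member lies lower in electronic energy and in the zero-point-corrected energy.

How often such an estimate holds was counted on some computed cases of the class; for further cases it may hold less often.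

On the same geometries the more reliable ωB97M-V/def2-TZVP gives electronic reaction energies of +19.0 kcal/mol for the ethoxy member and +19.0 kcal/mol for the trifluoroacetyl member. By those values the two reaction energies are too close to rank. With zero-point energy, by the same corrections as above, they become +15.7 kcal/mol for the ethoxy member and +15.9 kcal/mol for the trifluoroacetyl member, so there the two reaction energies are too close to rank.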